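What could a forecaster see here, and what could it not? The forecaster saw only the structures, the bonds that change, the level and the medium, and it saw no number of the calculation. The step was drawn for it like this: `COC(=O)C[C:8]#[C:2][CH2:3][O:4][S:7]c1ccccc1>>COC(=O)C[C:8](=[C:2]=[CH2:3])[S@:7](c1ccccc1)=[O:4]`

The step drawn here, read from left to right, is a [2,3]-sigmatropic rearrangement of a propargylic sulfenate to an allenyl sulfoxide.

On the left, O4 is bonded to C3 and to S7, and a triple bond joins C8 to C2. On the right, S7 is bonded to C8 and is now doubly bonded to O4, and C8, C2 and C3 form an allene. The bond C8-S7 forms and the bond C3-O4 breaks. The phenyl ring stands on S7 on both sides, and the methylene carrying the ester group stands on C8.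

How high should the barrier be? The forecaster pictured a concerted process with no intermediate and a ring of S7, O4, C3, C2 and C8. It reasoned that the cost would lie in bending the alkyne toward sulfur and in the partial loss of the carbon-oxygen bond. The forecaster reasoned that sulfur would be a good nucleophile toward C8. The forecaster judged that the step should be fast.

What should the saddle point look like? The forecaster reasoned that a weak carbon-oxygen bond would be well stretched there. It thought that the new carbon-sulfur bond would still be long, with a large sulfur and an alkyne that would have to bend to meet it. It reasoned that bond breaking and bond making should both be partly advanced, and it concluded that the saddle point would be central.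

What does the calculation find for the path? The path has a single stage, and its transition state has a single imaginary frequency of 284i cm-1. At the transition state the reacting atoms form a ring of five atoms.

How high is the climb? Unless something else is named, barriers are counted from the minimum at the reactant end of the path and given in electronic energy, in the gas phase, at ωB97M-V/def2-TZVP//B3LYP-D3(BJ)/def2-SVP. The calculation gives a 23.0 kcal/mol barrier at ωB97M-V/def2-TZVP//B3LYP-D3(BJ)/def2-SVP in the gas phase, in electronic energy, above the minimum at the reactant end of the path. The blind forecast of 17.0 kcal/mol for the barrier in electronic energy above the minimum at the reactant end of the path at ωB97M-V/def2-TZVP//B3LYP-D3(BJ)/def2-SVP in the gas phase was 6.0 kcal/mol too low.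

How long are the two bonds at the top of that climb? For the forming bond, the optimised structures have C8-S7 measuring 1.87 Å at the product end of the path, against C8-S7 measuring 2.35 Å at the transition state. The forecast of 2.55 Å for C8-S7 was 0.20 Å too long.

The breaking bond comes next, with C3-O4 measuring 1.44 Å at the reactant end of the path, against C3-O4 measuring 2.01 Å at the transition state. The forecast of 2.05 Å for C3-O4 was 0.04 Å too long, which counts as a hit.

What do the charges on sulfur and oxygen do? By bond order is meant the Wiberg bond order in the IAO basis, by charge the IAO charge, at B3LYP-D3(BJ)/def2-SVP. Sulfur shows a charge of 0.38 e on S7 at the reactant end of the path, against a charge of 0.73 e on S7 at the transition state. Oxygen shows a charge of -0.50 e on O4 at the reactant end of the path, against a charge of -0.68 e on O4 at the transition state.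

How far have the bonds come at the transition state? The structure there has a C8-S7 bond order of 0.36 and a C3-O4 bond order of 0.39. Around the ring stand a C2-C3 bond order of 1.47, an O4-S7 bond order of 1.16 and a C8-C2 bond order of 2.30. C8-S7 has covered 46% of the way to its product bond order, and C3-O4 has covered 59% of the way to its product bond order. C8-S7 makes up 35% of the stretching of the two forming and breaking bonds in the imaginary mode, and C3-O4 makes up 65% of the stretching of the two forming and breaking bonds in the imaginary mode. On average the two forming and breaking bonds stand at 52% of their change in bond order at the transition state. The blind forecast that the transition state would be central holds: the saddle point is central.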